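Which groups sit on or next to the reacting atoms in `CC[C:8](CC)=[CH:3][CH2:9][N:4]=[N+:6]=[N-:1]>>CC[C:8](CC)([CH:3]=[CH2:9])[N:1]=[N+:6]=[N-:4]`? As drawn, from left to right, this step is a [3,3]-sigmatropic shift of an allylic azide (Winstein rearrangement). On the left you have an azide, a chain of three nitrogens, N4, N6 and N1, held through N4 to the methylene carbon C9. Next to C9 stands C3, which carries one hydrogen and is double-bonded to C8, and C8 bears two ethyl groups. What are the formal charges here? N6 is positive and the terminal N1 is negative. On the right you have an azide again, held this time through N1 to C8, with N6 positive and the terminal N4 negative. Beside its ethyl groups, C8 now carries that azide and a vinyl group made of C3 and C9, and C9 has become a methylene end with no nitrogen on it. Which bonds are new, and which are gone? N1-C8 forms, joining the terminal nitrogen of the reactant to the other end of the alkene. N4-C9 breaks. C3-C8 drops to a single bond, and C9-C3 rises to a double bond. The geometries come from B3LYP-D3(BJ)/def2-SVP and stay the same at both levels; electronic energies in the gas phase are used throughout; a reaction energy is the difference between the reactant and the product, each at its lowest located minimum. For this step the calculation gives a reaction energy of -0.5 kcal/mol at B3LYP-D3(BJ)/def2-SVP and of -1.7 kcal/mol at ωB97M-V/def2-TZVP; the shift is -1.2 kcal/mol. For this class (108 counted steps), shifts run from -2.5 kcal/mol to -0.5 kcal/mol in eight cases of ten, with a median of -1.6 kcal/mol; this step is among those counted and lies inside that span. For a further step of this class, take 1.6 kcal/mol off its reaction energy at B3LYP-D3(BJ)/def2-SVP to estimate the one at ωB97M-V/def2-TZVP, allowing 1.1 kcal/mol (how far that span reaches from its median); what the margin covers is the shift's spread among the counted steps, not the error of either level. Applied to this step, the rule turns -0.5 kcal/mol into -2.1 kcal/mol (less 1.6 kcal/mol), against -1.7 kcal/mol at ωB97M-V/def2-TZVP; the difference, 0.4 kcal/mol, is inside the margin.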